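Two bonds have to be made in `C=CC[N+:4](=[CH2:6])[O-:2].CCO[C:8](C)=[CH2:1]>>C=CC[N:4]1[CH2:6][C@:8](C)(OCC)[CH2:1][O:2]1`: C6-C8 and O2-C1. C6-N4 drops to a single bond, and C8-C1 drops to a single bond. As drawn, from left to right, this step is a 1,3-dipolar cycloaddition of a nitrone to an alkene.

Look at the two partners. The nitrone `C=CC[N+:4](=[CH2:6])[O-:2]` has a bare methylene end at C6, and N4 carries O2 and an allyl group. The alkene `[CH2:1]=[C:8](C)OCC` has a methylene end at C1, while C8 carries a methyl group and an ethoxy group. Joining C6 to C8 and O2 to C1 closes a five-membered ring, running N4, C6, C8, C1 and O2, in the product `C=CCN1C[C@](C)(OCC)CO1`. The double bond of the allyl group stays as drawn.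

Any barrier I quote for this step belongs to some level. The saddle point and the minima on both sides were optimised at B3LYP-D3(BJ)/def2-SVP, and every other level here is a single point on those structures. At the saddle point the reacting atoms form a ring of five atoms, and the shape is endo, with methyl as the reference group.

How high is the barrier at each level? How far does each number sit from the one at the geometry's own level? And what does the whole step release?

To fix the yardstick: what follows is electronic energy at B3LYP-D3(BJ)/def2-SVP in the gas phase, with each barrier counted from the separated molecules, wherever nothing else is named. The saddle point stands at a 16.4 kcal/mol barrier above the separated molecules, in electronic energy at B3LYP-D3(BJ)/def2-SVP in the gas phase. The first single point brings a 15.4 kcal/mol barrier above the separated molecules, in electronic energy at PBE0-D3(BJ)/def2-SVP//B3LYP-D3(BJ)/def2-SVP in the gas phase. The second brings a 21.1 kcal/mol barrier above the separated molecules, in electronic energy at M06-2X/6-311+G(d,p)//B3LYP-D3(BJ)/def2-SVP in the gas phase. The third brings a 22.1 kcal/mol barrier above the separated molecules, in electronic energy at ωB97X-D/6-311+G(d,p)//B3LYP-D3(BJ)/def2-SVP in the gas phase.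

Now the whole step, from the starting molecules to the ring. The geometry's own level has a reaction energy that comes to -24.3 kcal/mol between the separate, relaxed molecules of the two sides, in electronic energy at B3LYP-D3(BJ)/def2-SVP in the gas phase. The first single point has a reaction energy that comes to -31.0 kcal/mol between the separate, relaxed molecules of the two sides, in electronic energy at PBE0-D3(BJ)/def2-SVP//B3LYP-D3(BJ)/def2-SVP in the gas phase. The second has a reaction energy that comes to -29.0 kcal/mol between the separate, relaxed molecules of the two sides, in electronic energy at M06-2X/6-311+G(d,p)//B3LYP-D3(BJ)/def2-SVP in the gas phase. The third has a reaction energy that comes to -26.6 kcal/mol between the separate, relaxed molecules of the two sides, in electronic energy at ωB97X-D/6-311+G(d,p)//B3LYP-D3(BJ)/def2-SVP in the gas phase.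

Back to the barrier, taking each single point in turn against the starting value. For the first, from B3LYP-D3(BJ)/def2-SVP to PBE0-D3(BJ)/def2-SVP//B3LYP-D3(BJ)/def2-SVP the barrier, counted from the separated molecules, moves by 1.0 kcal/mol: the two values count as about the same; both barriers are in electronic energy in the gas phase. For the second, from B3LYP-D3(BJ)/def2-SVP to M06-2X/6-311+G(d,p)//B3LYP-D3(BJ)/def2-SVP the barrier, counted from the separated molecules, rises by 4.7 kcal/mol; both barriers are in electronic energy in the gas phase. For the third, from B3LYP-D3(BJ)/def2-SVP to ωB97X-D/6-311+G(d,p)//B3LYP-D3(BJ)/def2-SVP the barrier, counted from the separated molecules, rises by 5.7 kcal/mol; both barriers are in electronic energy in the gas phase.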